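Student: What happens when `[BH3-][NH2+]C1CC1` meets `COCC=O`?

Tutor: Let us begin at the reactant end of the path, where each bond stands as drawn, and write the step out with its labels: `C1CC1[NH2+:1][BH3-:5].COC[CH:8]=[O:7]>>C1CC1[NH:1][BH2:5].COC[CH2:8][OH:7]`.

Read the first partner atom by atom. N1 carries the three-membered carbon ring, the hydrogen H1 and the boron B5, and it bears a formal plus charge. B5 bears a formal minus charge and holds three hydrogens, among them H5. In the other partner, C8 is doubly bonded to O7 and carries a methoxymethyl group.

As drawn, from left to right, this step is a transfer of two hydrogens from an amine borane to a carbonyl group.

Now compare the two sides of the arrow. H1 leaves N1 and H5 leaves B5, so H1-N1 breaks and B5-H5 breaks. H1 arrives on O7 and H5 arrives on C8, so H1-O7 forms and H5-C8 forms. C8-O7 drops to a single bond, and the formal charges on N1 and B5 are gone on the right-hand side. Three things stay open, and we take them up as the path reaches them: how the four bonds stand along the way, how high the climb is, and where the transition state lies.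

We need two conventions for what comes. The level is B3LYP-D3(BJ)/def2-SVP in the gas phase, the energies are given in electronic energy and a barrier is counted from the complex of the two partners, unless something else is named. Also, by bond order is meant the Wiberg bond order in the IAO basis, by charge the IAO charge.

Keep your eye on H1 and H5 and on the atoms that each of them joins. In the calculation, 25% of the way along the stretch of the path in which the bonds change, the electronic energy at B3LYP-D3(BJ)/def2-SVP in the gas phase lies 6.2 kcal/mol above the complex of the two partners; H1-O7 measures 1.60 Å (bond order 0.13), H5-C8 measures 1.69 Å (0.18), H1-N1 measures 1.05 Å (0.76), B5-H5 measures 1.26 Å (0.76).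

Where does the transition state lie? The transition state lies at 41% of the stretch of the path in which the bonds change. At this saddle point the calculation finds a barrier of 7.8 kcal/mol at B3LYP-D3(BJ)/def2-SVP in the gas phase, in electronic energy, above the complex of the two partners. Beside it stands a barrier of 12.3 kcal/mol at ωB97M-V/def2-TZVP//B3LYP-D3(BJ)/def2-SVP in the gas phase, in electronic energy, above the complex of the two partners.

How do the two bonds to H5 compare there? B5-H5 and H5-C8 are about equally far along at the transition state. And the two bonds that break, B5-H5 and H1-N1? At the transition state, B5-H5 is further along than H1-N1. How far have the four bonds come at that point, then? The four forming and breaking bonds have made 35% of their change in bond order at the transition state, on average: by that measure (under 40% early, over 60% late) it is early; where it lies on the way, in per cent of the stretch, is another measure.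

Do H1-N1 and H1-O7 change together or one after the other? Along the path H1-O7 and H1-N1 change together. Along the path the bonds change in one stage.

Follow the computed path onward and return to H1-O7, H5-C8, H1-N1 and B5-H5. 97% of the way along the stretch of the path in which the bonds change, the electronic energy at B3LYP-D3(BJ)/def2-SVP in the gas phase lies 13.4 kcal/mol below the complex of the two partners; H1-O7 measures 0.97 Å (bond order 0.80), H5-C8 measures 1.11 Å (0.89), H1-N1 measures 1.90 Å (0.08), B5-H5 measures 2.02 Å (0.05).

At 97% of that stretch the path is not yet at its end: the energy there lies 5.0 kcal/mol above the minimum at the product end of the path. Over the whole step the calculation gives a reaction energy of -18.4 kcal/mol at B3LYP-D3(BJ)/def2-SVP in the gas phase, in electronic energy, between the minima at the two ends of the path.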